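`[CH:8]#[N+:9][CH2-:5].COC(C[C:4]#[CH:7])OC>>COC(C[C:4]1=[CH:7][CH2:5][N:9]=[CH:8]1)OC`

`[CH:8]#[N+:9][CH2-:5].c1ccc(CC[C:4]#[CH:7])cc1>>c1ccc(CC[C:4]2=[CH:7][CH2:5][N:9]=[CH:8]2)cc1`

As drawn, from left to right, either reaction is a 1,3-dipolar cycloaddition of a nitrile ylide to an alkyne.

Same in both: the nitrile ylide, a three-atom chain with C8 at one end, N9 in the middle and the methylene carbon C5 at the other end, a positive formal charge on N9 and a negative one on C5. Also the same: each alkyne is terminal, with C7 carrying the hydrogen and C4 carrying the side chain. In both reactions two bonds form, C8-C4 and C5-C7, and as drawn none breaks. C4-C7 is drawn triple in each alkyne and double in each product; C8-N9 is drawn triple in the nitrile ylide and double in each product.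

The one change lies in the side chain. C4 carries a methylene carbon in both alkynes, and the changed group hangs on that carbon: in the dimethoxymethyl member a carbon bearing one hydrogen and two methoxy groups, in the benzyl member a methylene carbon bearing a phenyl ring. So the group stands not on a reacting atom but on a neighbour of one.

Each product is a five-membered ring of C4, C7, C5, N9 and C8, holding one carbon-carbon and one carbon-nitrogen double bond, with the side chain on C4.

A barrier means, for both members, the height above the separated molecules; no structure is optimised anew for the other kind of energy: geometries and harmonic frequencies are those of B3LYP-D3(BJ)/def2-SVP; the level and the medium stay the same throughout: B3LYP-D3(BJ)/def2-SVP, in the gas phase; at 1.0 kcal/mol or less a gap counts as too close to call; 298.15 K and 1 atm, ideal gas, are the conditions of the free energies; the free energy, unlike the electronic energy, counts that two separate molecules give up free motion to reach one saddle point.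

In electronic energy the calculation gives 7.0 kcal/mol for the dimethoxymethyl member and 5.4 kcal/mol for the benzyl member; between the two lies a gap of 1.6 kcal/mol, the benzyl member being the lower.

In free energy one finds a barrier of 19.3 kcal/mol for the dimethoxymethyl member and of 18.8 kcal/mol for the benzyl member; the gap, 0.5 kcal/mol, is too close to call.

The change from electronic energy to free energy moves the dimethoxymethyl member's barrier by +12.3 kcal/mol and the benzyl member's by +13.4 kcal/mol: the gap (the benzyl member's barrier less the dimethoxymethyl member's) goes from -1.6 kcal/mol to -0.5 kcal/mol and so moves by 1.1 kcal/mol.

Taking the counted pairs of the class together, 136 pairs of 153 reactions, barriers move by 12.6 kcal/mol in the median, gaps by 0.5 kcal/mol, each taken without its sign; in eight of ten pairs the gap moves by 1.1 kcal/mol at most; of the 99 pairs whose gap is called in electronic energy, the order is kept in free energy by 86, turned round by 1 and too close to call for 12; this pair is one of those counted.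

Turning to a further pair of the class, the gap in electronic energy carries over to free energy as it is, within 1.1 kcal/mol in eight cases of ten; the barriers themselves move at least twice as far: 12.6 kcal/mol in the median against 0.5 kcal/mol; these numbers are on the change of the kind of energy alone, not on how true the harmonic treatment is.

For this pair the gap's move is 1.1 kcal/mol: within the 1.1 kcal/mol of eight in ten; the pair's order, called in electronic energy, comes too close to call in free energy.

How often such an estimate holds was counted on some computed cases of the class; for further cases it may hold less often.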